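`[H]/[O+:1]=[C-:8]/[CH:7](C)C#N`

Three atoms make up the ring in which the hydrogen shift happens here: C7, C8 and the hydrogen H7 that passes between them. The starting structure is `[H]/[O+:1]=[C-:8]/[CH:7](C)C#N`. In it C8 is drawn with a formal negative charge and is double-bonded to O1, which is drawn with a formal positive charge and bears its own hydrogen. C7, next to C8, holds a methyl group, a cyano group and H7. The product is `C/[C:7](C#N)=[CH:8]\[OH:1]`, in which the former H7 sits on C8 and O1 is part of a hydroxyl group.

What do the drawings demand? C8-H7 forms. C7-H7 breaks. C7-C8 rises to a double bond, and C8-O1 drops to a single bond. That is what the structures can tell. A sceptic wants to know four further things. How high does the energy go? Where along the path does the top lie? How far has each of the two bonds to H7 come at the top? Does the path show one stage or several?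

Nothing of this can be weighed until the yardsticks are fixed. For the bonds, bond orders are Wiberg bond orders in the IAO basis. For the energies, what follows is electronic energy at B3LYP-D3(BJ)/def2-SVP in the gas phase wherever nothing else is named, with each barrier counted from the minimum at the reactant end of the path.

Start near the reactant end and look at H7, at its distance to each of the two carbons: at 6% of the stretch of the path in which the bonds change the electronic energy at B3LYP-D3(BJ)/def2-SVP in the gas phase is 4.8 kcal/mol above the minimum at the reactant end of the path, with C8-H7 at 1.80 Å (bond order 0.08), C7-H7 at 1.13 Å (0.81).

The next thing to know is where the summit stands. According to the calculation, the transition state comes at 53% of the stretch of the path in which the bonds change. Look at H7 again at that place: at 53% of the stretch of the path in which the bonds change the electronic energy at B3LYP-D3(BJ)/def2-SVP in the gas phase is 18.3 kcal/mol above the minimum at the reactant end of the path, with C8-H7 at 1.33 Å (bond order 0.45), C7-H7 at 1.34 Å (0.43). How do the two bonds to H7 compare there? In the computed bond orders, at the transition state, C7-H7 and C8-H7 are about equally far along. The same question can be put to the path as a whole. On the side of the old bond, C7-H7 is half changed at 52% of the stretch of the path in which the bonds change, and on the side of the new one, C8-H7 is half changed at 55% of that stretch. As for the character of the summit, judged by how far the bond changes have come, the transition state is central.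

Now the height itself. The saddle point stands for a barrier in electronic energy above the minimum at the reactant end of the path at B3LYP-D3(BJ)/def2-SVP in the gas phase that comes to 18.3 kcal/mol. Does this number depend on the method that supplies it? A second method on the same geometries yields a barrier in electronic energy above the minimum at the reactant end of the path at ωB97M-V/def2-TZVP//B3LYP-D3(BJ)/def2-SVP in the gas phase that comes to 20.3 kcal/mol.

Is there a pause anywhere between the ends? By the computed profile, the path has a single stage.

The remaining thing to check is where H7 stands close to the product end, and what the energy is there: at 93% of the stretch of the path in which the bonds change the electronic energy at B3LYP-D3(BJ)/def2-SVP in the gas phase is 6.4 kcal/mol below the minimum at the reactant end of the path, with C8-H7 at 1.15 Å (bond order 0.87), C7-H7 at 1.74 Å (0.06).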